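On the left of `C#C[NH:2][O:8][CH3:4]>>C#C[N@H+:2]([O-:8])[CH3:4]`, N2 carries a hydrogen and an ethynyl group, and its third bond runs to O8, whose other neighbour is the methyl carbon C4. The class of this step gathers steps that start from one molecule, drawn from two public data sets and recomputed at one level, in each of which, as here, a carbon-nitrogen bond forms and a carbon-oxygen bond breaks. For the class it counts which bonds change and which of them share an atom, nothing else in the molecule; no member has more than 10 non-hydrogen atoms. The reactant is an open chain of five non-hydrogen atoms, with no formal charge on any of them. The triple bond begins at the carbon directly on N2. O8 bears no hydrogen, and C4 bears three. Two bonds change, and they meet at C4: C4-O8 breaks and C4-N2 forms. N2 and O8 are neighbours in the reactant, so the methyl group exchanges one partner for the atom next to it. In the product, the new C4-N2 bond gives N2 four different substituents and a formal positive charge, and O8 is left with N2 as its one neighbour and a formal negative charge. The drawing also fixes the configuration at N2, which has become a stereocentre. B3LYP-D3(BJ)/def2-SVP, gas phase, for energies, geometries and harmonic frequencies alike; in this class one molecule passes through the saddle point, and both barriers count from the minimum at the reactant end of the path. Zero-point energy is what a molecule's vibrations keep at absolute zero; a barrier takes in its change from starting point to saddle point. A correction of -2.1 kcal/mol leads from this step's barrier of 81.7 kcal/mol in electronic energy to 79.6 kcal/mol with zero-point energy. Over 111 counted steps of the class: a median correction of -1.9 kcal/mol, -2.2 kcal/mol to -1.4 kcal/mol for four in five; this step's correction lies inside that range. With only the electronic barrier of a further step in hand: take off 1.9 kcal/mol, keep 0.5 kcal/mol as margin; at least four of five counted steps lay inside. The rule's answer for this step is 79.8 kcal/mol, the calculated barrier 79.6 kcal/mol; they part by 0.2 kcal/mol: inside the margin.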